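What barrier do these two ketenes face when they join, and what does their transition state look like?

The forecaster thought that the terminal carbon of a ketene should be its nucleophilic end and the central carbon its electrophilic one. Let us see what that means here by reading the drawing.

As drawn, from left to right, this step is a [2+2] cycloaddition of two ketenes to a 4-alkylidene beta-lactone (the diketene type).

Here, partner A is `[O:8]=[C:4]=CBr`, which bears C4 and O8, and partner B is `O=[C:2]=[CH:5]C(F)(F)F`, which bears C2 and C5. C5 is the terminal carbon of partner B, and it carries the trifluoromethyl group. C4 is the central carbon of partner A, and the bromine sits on the carbon attached to it. C2 is the central carbon of partner B, and O8 is the oxygen of partner A. C5-C4 and C2-O8 are the new bonds, C5-C2 drops to a single bond and C4-O8 drops to a single bond. The product as drawn holds a four-membered ring.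

On this drawing the forecaster reasoned that the C5-C4 approach would lead. It expected the bromine to lower the empty orbital at C4 and to help that approach. It reasoned that the trifluoromethyl group would pull electron density from C5 and blunt its nucleophilicity. It expected both groups to make the ketenes more resistant to distortion, and it reasoned that this should raise the barrier. The forecaster pictured a concerted but strongly asynchronous step. It expected C5-C4 to have made clear progress at the transition state. It expected C2-O8 to stay long there, since the oxygen should close only as the electrophilic centre at C2 develops. The forecaster concluded that one bond part made and the other hardly begun would put the transition state at the centre of the path.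

Before any energy, fix the convention: the level is ωB97M-V/def2-TZVP//B3LYP-D3(BJ)/def2-SVP in the gas phase and the energies are given in free energy (harmonic, 1 M), unless something else is named; a barrier is counted from the complex of the two partners. Start with the orbitals that face each other across the pair. The gap from the HOMO of partner A to the LUMO of partner B at B3LYP-D3(BJ)/def2-SVP, 4.5 eV, is smaller than the gap from the HOMO of partner B to the LUMO of partner A at B3LYP-D3(BJ)/def2-SVP, 5.3 eV. Next comes the price of reshaping the two molecules, along with what their contact returns. The 21.0 kcal/mol of electronic energy to distort partner A, the 12.9 kcal/mol of electronic energy to distort partner B and the electronic interaction energy of -10.8 kcal/mol between them add up to the barrier of 23.1 kcal/mol in electronic energy above the separated molecules at B3LYP-D3(BJ)/def2-SVP in the gas phase. The climb your question asks about comes out as a barrier of 32.0 kcal/mol in free energy (harmonic, 1 M) above the complex of the two partners at ωB97M-V/def2-TZVP//B3LYP-D3(BJ)/def2-SVP in the gas phase. The blind forecast of 30.0 kcal/mol for the barrier in free energy (harmonic, 1 M) above the complex of the two partners at ωB97M-V/def2-TZVP//B3LYP-D3(BJ)/def2-SVP in the gas phase lies 2.0 kcal/mol under the calculated value and counts as a hit. Across the whole step the calculation arrives at a reaction energy in free energy (harmonic, 1 M) between the minima at the two ends of the path at ωB97M-V/def2-TZVP//B3LYP-D3(BJ)/def2-SVP in the gas phase that comes to -18.8 kcal/mol.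

Now the geometry of the saddle point, beginning with the new carbon-carbon bond. For a yardstick, take C5-C4 measuring 1.51 Å at the product end of the path. Set against that stands C5-C4 measuring 1.90 Å at the transition state. The forecast of 2.05 Å for C5-C4 is 0.15 Å longer than the calculated value and counts as a hit.

The new carbon-oxygen bond has its yardstick too, C2-O8 measuring 1.39 Å at the product end of the path. Beside it stands C2-O8 measuring 2.21 Å at the transition state. The forecast of 2.35 Å for C2-O8 is 0.14 Å longer than the calculated value and counts as a hit.

How far have the bonds come at that point? Charges are IAO charges and bond orders are Wiberg bond orders in the IAO basis, at B3LYP-D3(BJ)/def2-SVP. Take the new bonds to begin with. The bond order of C5-C4 at the transition state, 0.49, is larger than that of C2-O8, 0.17. C5-C4 has covered 49% of the way to its product bond order at the transition state, and C2-O8 has covered 17% of the way to its product bond order. The two old double bonds show a bond order of 1.27 for C5-C2 and a bond order of 1.54 for C4-O8. The two forming bonds have made 33% of their change in bond order on average. The blind forecast that the transition state would be central does not hold: this is an early transition state.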